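`[CH2:8]=[S+:9][O-:4].C[C:6](C)=[CH:2]C(F)(F)F`

Five reacting atoms form the ring in which the bonds change: C8, S9, O4, C2, C6, and back to C8. The drawing can be checked by eye, so it comes first. Here is the reaction as drawn: `[CH2:8]=[S+:9][O-:4].C[C:6](C)=[CH:2]C(F)(F)F>>C[C:6]1(C)[CH2:8][S:9][O:4][C@@H:2]1C(F)(F)F`. As drawn, from left to right, this step is a 1,3-dipolar cycloaddition of a sulfine (a thiocarbonyl oxide) to an alkene.

On the left, C8 is a methylene end joined to S9, and S9 is joined to O4; S9 bears a formal positive charge and O4 a formal negative one. The alkene has a double bond between C6 and C2. C6 carries two methyl groups, and C2 carries a hydrogen and the trifluoromethyl group.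

Count the changes one at a time. Two bonds form, C8-C6 and O4-C2. C8-S9 drops to a single bond. C6-C2 drops to a single bond. S9-O4 is drawn single on both sides of the arrow. On the right, S9 still stands between C8 and O4, both formal charges are gone, and C6 keeps its two methyl groups. The drawn product is a five-membered ring with sulfur and oxygen as neighbours.

All of this is bookkeeping; it puts no height on anything. Now the terms of any number to come. Energies are given in electronic energy at B3LYP-D3(BJ)/def2-SVP in the gas phase, unless something else is named, and a barrier is counted from the complex of the two partners. The charges are IAO charges and the bond orders are of Wiberg's kind, in the IAO basis.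

How high is the summit of this path? The calculation finds a barrier in electronic energy above the complex of the two partners at B3LYP-D3(BJ)/def2-SVP in the gas phase that comes to 20.0 kcal/mol. Beside it stands a barrier in electronic energy above the complex of the two partners at ωB97M-V/def2-TZVP//B3LYP-D3(BJ)/def2-SVP in the gas phase that comes to 28.3 kcal/mol.

Where on the path does that summit lie? The transition state lies at 42% of the stretch of the path in which the bonds change. Judged by the bonds, is that spot early or late? Judged by how far the bond changes have come, the transition state is early. The path has a single stage.

What distance separates C8 from C6, and O4 from C2, at the next point worth inspecting? At 49% of the stretch of the path in which the bonds change the electronic energy at B3LYP-D3(BJ)/def2-SVP in the gas phase is 19.4 kcal/mol above the complex of the two partners, with C8-C6 at 2.09 Å (bond order 0.50), O4-C2 at 2.14 Å (0.40).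

And where do C8-C6 and O4-C2 stand at the point after that? At 97% of that stretch the energy is -20.7 kcal/mol, with C8-C6 at 1.59 Å (bond order 0.95), O4-C2 at 1.63 Å (0.88). At 97% of that stretch the path is not yet at its end: the energy there lies 14.1 kcal/mol above the minimum at the product end of the path. The whole step comes with a -34.8 kcal/mol reaction energy in electronic energy between the minima at the two ends of the path at B3LYP-D3(BJ)/def2-SVP in the gas phase. Oxidised sulfur needs a larger basis than def2-SVP. This step's reaction energy is better taken from ωB97M-V/def2-TZVP, which on the same geometries gives -29.0 kcal/mol.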